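The question: in the step `C[C@H:6]1[C:8](C2CC2)=[CH:2][CH2:1][S:4]1(=O)=O>>C/[CH:6]=[C:8](/C1CC1)[CH:2]=[CH2:1].O=[S:4]=O`, which bonds change, what leaves the ring, and how high is the barrier?

The answer starts at the ring as drawn. S4 bears two oxygen atoms and is bonded to two carbons, C6 and C1. C6 carries a methyl group and one hydrogen and is a stereocentre. C1 is a methylene group with nothing on it but its two hydrogens. The next atom along from C6 is C8, which carries the cyclopropyl group, and the next along from C1 is C2, which carries one hydrogen. C8 and C2 are joined by the ring's one double bond. S4, C6, C8, C2 and C1 close a five-membered ring in the starting material `C[C@H]1C(C2CC2)=CCS1(=O)=O`, and the cyclopropyl group holds a second, three-membered ring, which stays intact on the product side.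

The products tell which bonds must go. On the right stands sulfur dioxide, `O=[S:4]=O`: S4 with its two oxygen atoms and with no carbon attached. C6-S4 breaks and C1-S4 breaks. The four carbons C6, C8, C2 and C1 remain as an open chain. The diene `[CH2:1]=[CH:2]/[C:8](=[CH:6]\C)C1CC1` has its double bonds in new places: C6-C8 rises to a double bond, C2-C1 rises to a double bond, and C8-C2 drops to a single bond. The methyl group stays on C6, now a carbon of a double bond and a stereocentre no longer. The cyclopropyl group stays on C8, an inner carbon of the diene, and C1 ends as a terminal methylene group. The reactant is one molecule and the products are two. How high is the saddle point between them?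

No structure was relaxed in a solvent: each number there rests on single points at the gas-phase geometries and is set against the gas phase; energies are electronic, at B3LYP-D3(BJ)/def2-SVP, the barrier counted from the minimum at the reactant end of the path; 0.5 kcal/mol or less counts as about the same. The calculation gives the step a barrier of 22.2 kcal/mol in the gas phase. Acetonitrile raises the barrier by 1.8 kcal/mol in the conductor-like model and raises it by 1.8 kcal/mol in SMD. Toluene raises the barrier by 1.1 kcal/mol in the conductor-like model and raises it by 1.1 kcal/mol in SMD. Acetonitrile leaves the barrier 0.7 kcal/mol above where toluene leaves it, both in the conductor-like model. The charges are IAO charges. The labelled atoms are S4, C6, C8, C2 and C1, the atoms of the ring as drawn; at them C6-S4 and C1-S4 break, C6-C8 and C2-C1 rise to double bonds, and C8-C2 drops to a single bond. The labelled atoms bear 0.67 e less charge, whatever its sign, at the transition state than at the reactant end of the path. Take 100 steps computed alike whose labelled atoms bear over 0.10 e less charge, signs aside, at the transition state: acetonitrile in the conductor-like model lowers the barrier in 31 of them, leaves it about the same in 36 and raises it in 33; this step is among the 33 with the higher barrier; in SMD acetonitrile raises this step's barrier. On the same geometries the more reliable ωB97M-V/def2-TZVP gives this step a gas-phase barrier of 38.4 kcal/mol.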